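`CN(C)C(=O)[C:2]1=[C:9](Cl)[C@@H:1]2CC[C@H:4]1[C:3]2=[O:7]`

Chlorine on C9 and a dimethylamide group on C2 sit next to the reacting atoms in `CN(C)C(=O)[C:2]1=[C:9](Cl)[C@@H:1]2CC[C@H:4]1[C:3]2=[O:7]>>CN(C)C(=O)[C:2]1=[CH:4]CC[CH:1]=[C:9]1Cl.[C-:3]#[O+:7]`. As drawn, from left to right, this step is a cheletropic loss of carbon monoxide from a cyclic ketone to a diene.

What is the reactant? It is a bicyclic ketone. A six-membered carbon ring of C1, C9, C2, C4 and two methylene carbons is spanned by C3, a one-atom carbonyl bridge between C1 and C4. C1 and C4 each bear one hydrogen, C3 bears none, and the ring's one double bond is C9-C2.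

What stands on the product side? There are two molecules. One is the diene, a six-membered carbon ring whose conjugated chain runs C4, C2, C9, C1, with two methylene carbons joining its end carbons. The other is carbon monoxide, drawn with a formal negative charge on C3 and a formal positive charge on O7.

Which bonds are gone, and which are new? C1-C3 breaks and C4-C3 breaks. No bond forms between atoms that were unbonded in the ketone. C1-C9 rises to a double bond, C2-C4 rises to a double bond, and C9-C2 drops to a single bond. C3-O7, a double bond in the ketone, is drawn as a triple bond in carbon monoxide.

The comparison is of electronic energies in the gas phase; one set of geometries, optimised at B3LYP-D3(BJ)/def2-SVP, serves both levels; by reaction energy is meant the difference between the separate, relaxed molecules of the two sides. This step's reaction energy reads 9.3 kcal/mol at B3LYP/def2-SVP and 13.1 kcal/mol at B3LYP-D3(BJ)/def2-SVP: the reaction energy shifts by +3.8 kcal/mol. Among the 454 steps counted for this class, the median shift is +3.7 kcal/mol, with eight of ten between +2.7 kcal/mol and +4.2 kcal/mol; this step, one of those counted, lies inside that span. Given a further step of the class, add 3.7 kcal/mol to its reaction energy at B3LYP/def2-SVP to estimate the one at B3LYP-D3(BJ)/def2-SVP, give or take 1.0 kcal/mol, that span's farthest reach from its median; such a margin covers the move from one level to the other and says nothing of the error left at the second. Applied to this step, the rule turns 9.3 kcal/mol into 13.0 kcal/mol (plus 3.7 kcal/mol); at B3LYP-D3(BJ)/def2-SVP the calculation gives 13.1 kcal/mol; the two values lie 0.1 kcal/mol apart, inside the margin.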